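A: The thiazole with its methyl, the aminopyridine, the amide link and the methoxy group all stay the same on both sides of the step.

B: Here is the molecule. `n1c(c(-c2ccc(N)nc2)sc1N[C:3]([C@H:7]1[CH2:1][CH2:6][C@H:4]([CH2:2][CH2:8]1)[O:5]C)=O)C`

A: No bond forms or breaks: this is a cyclohexane ring passing out of its chair.

B: The amide nitrogen ties that ring to the thiazole, and the thiazole carries the aminopyridine at its far side. The moving part is the whole carbon ring, C4-C2-C8-C7-C1-C6, with C4 and C7 facing each other across it.

A: Which way do the two ring groups point at the start?

B: In the chair, O5 on C4 is axial and C3 on C7 is equatorial

A: And the source of the numbers?

B: The source of both geometries and energies is the neural network potential OrbMol v2.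

A: Before any number existed, the forecaster took the bare carbon ring as the baseline, with its familiar climb from chair to half-chair-like barrier and on to twist-boat. The forecaster judged that the axial methoxy cost little in the chair, as oxygen was small and its methyl could turn away, and that leaving the chair released most of that cost, which should trim both energies a little. The equatorial amide at C7 struck the forecaster as a spectator that could rotate out of eclipsing, and the forecaster supposed the path would put the flattened segment where the groups suffered least. The forecaster dismissed the thiazole and pyridine part as too far away to act directly. The forecaster also wondered whether a cis twist-boat might bring the amide hydrogen towards O5 and help the end form a little, though that geometry looked strained. The forecaster therefore settled on a slightly lowered barrier and a slightly lowered end energy.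

B: Which forms does the path join?

A: The two minima are a chair and a twist-boat

B: The potential approximates ωB97M-V in def2-TZVPD.

A: How does the ring pucker along the way?

B: The ring's puckering amplitude moves from 0.58 Å through 0.58 Å in the transition structure to 0.78 Å

A: And the energies?

B: Energies are gas-phase electronic energy, measured from the starting form.

A: The ring crosses a 10.7 kcal/mol barrier.

B: The path began from one starting conformer.

A: Where does the path end?

B: Counted from the start, the final form is 5.0 kcal/mol higher. The twist-boat faces a return barrier of 5.7 kcal/mol.

A: How did the forecast fare?

B: The forecast of 9.8 kcal/mol for the barrier ended up 0.9 kcal/mol too low. The guess of 4.8 kcal/mol for end minus start turned out 0.2 kcal/mol too low.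

A: The step stops short of the other chair, which was left out.

B: Whether this chair is the lower of the two was not computed.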